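`C[N+:9](C)([O-:5])[CH2:2]/[CH:8]=[CH:1]/c1ccoc1>>C[N:9](C)[O:5][C@H:1](c1ccoc1)[CH:8]=[CH2:2]`

`C[N+:9](C)([O-:5])[CH2:2]/[CH:8]=[CH:1]/C1CC1>>C[N:9](C)[O:5][C@@H:1](C1CC1)[CH:8]=[CH2:2]`

As drawn, from left to right, either reaction is a [2,3]-Meisenheimer rearrangement of an allylic amine oxide.

The single change between the two structures is the group on C1: the 3-furyl member carries a 3-furyl group there, the cyclopropyl member a cyclopropyl group. The furan ring has five atoms, four carbons and one oxygen, and the cyclopropane ring has three carbons. Each reactant is a tertiary amine oxide and is neutral overall. N9 bears a formal positive charge and is bonded to two methyl groups, to O5, which bears a formal negative charge, and to the methylene carbon C2. C2 is joined to C8, and C8 is joined to C1 by a double bond. In both members, C1-O5 forms and C2-N9 breaks. C1-C8 drops to a single bond, and C8-C2 rises to a double bond. The changed group is bonded directly to C1, an atom that gains a bond, and it remains there in the product. Each product is an uncharged hydroxylamine ether: N9 keeps its two methyl groups and is bonded to O5, and O5 is bonded to C1. C1 is a stereocentre bearing one hydrogen, the changed group, O5 and C8, and C8 and C2 make up a terminal vinyl group.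

Which barrier is the lower is said only for gaps over 1.0 kcal/mol; both kinds of energy rest on the geometries computed at B3LYP-D3(BJ)/def2-SVP, and the harmonic frequencies are computed there too; a barrier means, for both members, the height above the reactant at its lowest located minimum; every barrier below is computed at B3LYP-D3(BJ)/def2-SVP in the gas phase; for the free energies every molecule counts as an ideal gas at 1 atm and 298.15 K.

The 3-furyl member comes to a barrier of 11.8 kcal/mol in electronic energy, the cyclopropyl member to one of 9.9 kcal/mol: the two lie 1.9 kcal/mol apart, and the cyclopropyl member has the lower barrier.

In free energy, the 3-furyl member has a barrier of 9.9 kcal/mol and the cyclopropyl member one of 8.7 kcal/mol, a gap of 1.2 kcal/mol with the cyclopropyl member as the lower.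

From electronic energy to free energy the 3-furyl member's barrier moves by -1.9 kcal/mol and the cyclopropyl member's by -1.2 kcal/mol; with its sign, as the cyclopropyl member's barrier less the 3-furyl member's, the gap reads -1.9 kcal/mol and then -1.2 kcal/mol: a move of 0.7 kcal/mol.

For the 128 pairs counted in this class, which 81 reactions make up, the sizes of the moves have these medians: 1.2 kcal/mol for a barrier, 0.5 kcal/mol for a gap; for eight of ten gaps the move is 0.9 kcal/mol or less; of the 64 pairs whose gap is called in electronic energy, the order in free energy is the same in 54, the reverse in none and too close to call in 10; the class's count takes in this pair too.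

Where a further pair of the class comes in, the gap in electronic energy carries over to free energy as it is, within 0.9 kcal/mol in eight cases of ten; a single barrier is another matter: its median move, 1.2 kcal/mol, is at least twice the gap's, 0.5 kcal/mol; none of these numbers says how accurate the harmonic treatment is.

The gap of this pair moves by 0.7 kcal/mol, which lies within the 0.9 kcal/mol that covers eight cases of ten; the pair's order holds: the cyclopropyl member has the lower barrier in electronic energy and in free energy.

How often such an estimate holds was counted on some computed cases of the class; for further cases it may hold less often.

Outside that comparison, on the same geometries, the more reliable ωB97M-V/def2-TZVP gives electronic barriers of 23.6 kcal/mol for the 3-furyl member and 20.1 kcal/mol for the cyclopropyl member.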